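`Fc1ccccc1[C:8]#[N+:4][S-:1].COC[C:6]#[CH:2]>>COC[c:6]1[c:8](-c2ccccc2F)[n:4][s:1][cH:2]1`

`Clc1ccc([C:8]#[N+:4][S-:1])cc1.COC[C:6]#[CH:2]>>COC[c:6]1[c:8](-c2ccc(Cl)cc2)[n:4][s:1][cH:2]1`

The two reactions shown share their class: either one, taken from left to right as drawn, is a 1,3-dipolar cycloaddition of a nitrile sulfide to an alkyne.

The single change between the two structures is the aryl group on C8: a 2-fluorophenyl group in the 2-fluorophenyl member, a 4-chlorophenyl group in the 4-chlorophenyl member. Two molecules stand on the left-hand side of each reaction. One is the nitrile sulfide, an unbranched chain of C8, N4 and S1 with a triple bond C8-N4, a formal positive charge on N4 and a formal negative charge on S1. The other, common to both members, is the alkyne, with a triple bond C6-C2; C2 carries hydrogen and C6 a methoxymethyl group. One molecule stands on the right-hand side: an isothiazole, with a five-membered ring of S1, N4, C8, C6 and C2. The right-hand side has two bonds that the left-hand side lacks, C8-C6 and S1-C2, and these close the ring. The triple bonds C8-N4 and C6-C2 are gone, while each of these atom pairs stays joined in the ring; the two formal charges are gone as well. The changed group sits directly on C8, an atom whose bonds change, on both sides: at the carbon end of the nitrile sulfide on the left, and on the ring carbon bound to N4 and C6 on the right. Its halogen lies outside the atoms whose bonds change: in the 2-fluorophenyl member, fluorine is on the aryl carbon next to the one bound to C8; in the 4-chlorophenyl member, chlorine is on the aryl carbon opposite that one.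

Which member has the lower, that is the more negative, reaction energy is said only for differences above 1.0 kcal/mol; neither the level nor the medium changes: each number is a reaction energy at B3LYP-D3(BJ)/def2-SVP in the gas phase; the same structures, optimised at B3LYP-D3(BJ)/def2-SVP, are used for both kinds of energy, and the harmonic frequencies come from that level; right-hand side less left-hand side, taken between the separate, relaxed molecules of the two sides: that is either member's reaction energy; the conditions behind a free energy are an ideal gas at 1 atm for each molecule, and 298.15 K; where two molecules become one, the free motion of two is traded for vibration in one, and the entropy so lost puts the reaction energy in free energy above the electronic one. Taken in electronic energy, the reaction energy is -81.4 kcal/mol in the 2-fluorophenyl member's case and -82.5 kcal/mol in the 4-chlorophenyl member's; the difference comes to 1.1 kcal/mol, and the lower value belongs to the 4-chlorophenyl member. The 2-fluorophenyl member has a reaction energy of -62.8 kcal/mol in free energy, the 4-chlorophenyl member one of -64.0 kcal/mol: a difference of 1.2 kcal/mol, and the 4-chlorophenyl member lies lower. On paper, the 4-chlorophenyl member's reaction forwards and the 2-fluorophenyl member's backwards add up to an exchange, whose energy is the 4-chlorophenyl member's reaction energy less the 2-fluorophenyl member's. The shifts from electronic energy to free energy are +18.6 kcal/mol (the 2-fluorophenyl member) and +18.5 kcal/mol (the 4-chlorophenyl member); the difference between the two changes by 0.1 kcal/mol, from -1.1 kcal/mol to -1.2 kcal/mol. In this class, where 363 pairs of 281 reactions are counted, a reaction energy shifts by 16.9 kcal/mol in the median, a difference by 0.3 kcal/mol (sizes only); eight in ten differences change by 0.8 kcal/mol at most; 186 pairs can be ranked in electronic energy, and in free energy the ranking is unchanged in 170, reversed in none and lost, as too close, in 16; this pair is part of that count. Looking ahead to the next pair of this class, take the difference as it stands in electronic energy and use that value in free energy: eight pairs out of ten stay within 0.8 kcal/mol; in 170 of the 186 ranked pairs the lower member stays the same; for a single reaction energy the median shift is 16.9 kcal/mol, two times the difference's 0.3 kcal/mol or more; whether the harmonic treatment is right in itself, these counts do not say. Carried over unchanged, this pair's difference would be off by 0.1 kcal/mol, within the 0.8 kcal/mol allowed; in electronic energy as in free energy, the lower reaction energy belongs to the 4-chlorophenyl member.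

How often such an estimate holds was counted on some computed cases of the class; for further cases it may hold less often.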